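Which bonds have to be made and broken in `[CH:2]#[N+:5][NH-:6].CC[C:7](C1CC1)=[O:8]>>CC[C@:7]1(C2CC2)[NH:6][N:5]=[CH:2][O:8]1`, and how far does the barrier of this step depend on the kind of calculation?

As drawn, from left to right, this step is a 1,3-dipolar cycloaddition of a nitrile imine to a carbonyl group.

Two bonds have to be made, C2-O8 and N6-C7, and nothing has to be broken outright: C2-N5 drops to a double bond and O8-C7 drops to a single bond.

Let us take the two molecules in turn and find those atoms on them. The nitrile imine `[CH:2]#[N+:5][NH-:6]` is a chain of three heavy atoms: C2, N5 and N6. C2 is the terminal carbon; it carries one hydrogen and is joined to N5 by a triple bond. N5 bears the formal positive charge and has no hydrogen. N6 is joined to N5 by a single bond, carries one hydrogen and bears the formal negative charge. Beyond those two hydrogens the molecule has no substituent.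

The partner `CC[C:7](C1CC1)=[O:8]` is a ketone. Its carbonyl carbon C7 is double-bonded to O8, and its two other neighbours are an ethyl group and a cyclopropyl group, whose three-membered ring takes no part in any bond change. O8 has no neighbour but C7.

Each end of the chain pairs with one end of the carbonyl group: N6 with C7, and C2 with O8.

What is new in the product `CC[C@:7]1(C2CC2)[NH:6][N:5]=[CH:2][O:8]1` is a five-membered ring, closed by those two new bonds and free of formal charges. C7 now bears the ethyl group, the cyclopropyl group, N6 and O8, and is drawn as a stereocentre of one definite configuration. C2 keeps its hydrogen and now holds O8 beside its double bond to N5, and N6 keeps its hydrogen.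

Electronic energies in the gas phase, barriers from the separated molecules; both levels on geometries from B3LYP-D3(BJ)/def2-SVP.

From B3LYP-D3(BJ)/def2-SVP to ωB97M-V/def2-TZVP this step's barrier goes from 9.0 kcal/mol to 10.7 kcal/mol: by +1.7 kcal/mol.

The 35 steps of its class computed alike show +2.4 kcal/mol in the median for that change, eight of ten between +1.5 kcal/mol and +4.5 kcal/mol: this step lies inside that span.

Add the class's median to a barrier at B3LYP-D3(BJ)/def2-SVP: in eight of ten or more of these steps the sum lay within 2.1 kcal/mol of the barrier at ωB97M-V/def2-TZVP; on a next step of the class allow for as much.

On this step itself 9.0 kcal/mol with the median added gives 11.4 kcal/mol, 0.7 kcal/mol from the 10.7 kcal/mol at ωB97M-V/def2-TZVP: within that allowance; with nothing added the two barriers lie 1.7 kcal/mol apart; this step is itself among the 35 steps counted.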